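`C[Se:9]C1CC1.Clc1ccc([C:6](=[O:7])[O:1][OH:8])cc1`

How far has each bond at O8 come by the time this step reaches its transition state? The reaction as drawn is `C[Se:9]C1CC1.Clc1ccc([C:6](=[O:7])[O:1][OH:8])cc1>>C[Se@:9](C1CC1)=[O:8].Clc1ccc([C:6]([OH:7])=[O:1])cc1`. The step drawn here, read from left to right, is an oxidation of a selenide to the selenoxide by a peracid. Here partner A is `C[Se:9]C1CC1`, which bears Se9, and partner B is `[O:7]=[C:6]([O:1][OH:8])c1ccc(Cl)cc1`, which bears O1, H8, C6, O7 and O8. In partner A, Se9 carries a methyl group and a three-membered carbon ring. In partner B, O8 is the end oxygen of the peroxy unit, bonded to O1 and to H8, while O1 is attached to the carbon C6, which also bears O7 and the chlorinated benzene ring. Two bonds form, Se9-O8 and H8-O7, and two break, O8-H8 and O8-O1. In the drawn acid product, O1-C6 rises to a double bond and C6-O7 drops to a single bond. Three questions open up at O8. Does it part from O1 sooner than from H8? Does H8 reach O7 while O8 still holds it? How much of the new bond to selenium exists at the saddle point?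

The saddle point shows Se9-O8 at 2.41 Å and H8-O7 at 1.76 Å and O8-H8 at 0.99 Å and O8-O1 at 1.71 Å at the transition state. To compare progress, the lengths give way to bond orders: by bond order is meant the Wiberg bond order in the IAO basis, by charge the IAO charge, at B3LYP-D3(BJ)/def2-SVP. O8-O1 has made 35% of its change in bond order at the transition state, and Se9-O8 has made 28% of its change in bond order. For the hydrogen, H8-O7 has made 10% of its change in bond order, and O8-H8 has made -1% of its change in bond order. Along the path O8-O1 changes before O8-H8, and along the path H8-O7 and O8-H8 change together. In addition, along the path H8-O7 lags behind Se9-O8. The four forming and breaking bonds have made 18% of their change in bond order on average at the transition state, and this is an early transition state. The path has a single stage.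

Which partner supplies the electrons for the new bond to selenium? Partner A has given up 0.32 e of charge at the transition state, and partner B has taken up 0.32 e of charge at the transition state. The next matter is energy, and unless the sentence names something else, read every energy as electronic energy at ωB97M-V/def2-TZVP on geometries from B3LYP-D3(BJ)/def2-SVP in the gas phase and every barrier as measured from the complex of the two partners. What does it cost to bend each partner into its shape at the saddle point? The electronic distortion energy of partner A at B3LYP-D3(BJ)/def2-SVP in the gas phase, 0.5 kcal/mol, is smaller than that of partner B, 15.8 kcal/mol. Opposite these costs stands an electronic interaction energy of -17.8 kcal/mol between the two distorted partners at the transition state at B3LYP-D3(BJ)/def2-SVP in the gas phase. How high, then, is the step, and where does it end? The calculation places it at a barrier that comes to 15.3 kcal/mol above the complex of the two partners, in electronic energy at ωB97M-V/def2-TZVP//B3LYP-D3(BJ)/def2-SVP in the gas phase. The path closes with a -44.0 kcal/mol reaction energy between the minima at the two ends of the path, in electronic energy at ωB97M-V/def2-TZVP//B3LYP-D3(BJ)/def2-SVP in the gas phase.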